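`C[Si:1](C)(C)[CH2:2][C:3](C1CC1)=[O:7]>>C[Si:1](C)(C)[O:7][C:3](C1CC1)=[CH2:2]`

`CCOC(=O)[C:3](=[O:7])[CH2:2][Si:1](C)(C)C>>CCOC(=O)[C:3]([O:7][Si:1](C)(C)C)=[CH2:2]`

As drawn, from left to right, either reaction is a 1,3-shift of a silyl group from carbon to oxygen.

One group separates the two structures: the substituent on C3, a cyclopropyl ring in the cyclopropyl member and an ethoxycarbonyl group in the ethoxycarbonyl member. Each reactant is a ketone whose carbonyl carbon C3 carries the oxygen O7 and the methylene carbon C2, and C2 bears a trimethylsilyl group through Si1. In the cyclopropyl member, C3 is bonded to one carbon of a three-membered carbocycle. In the ethoxycarbonyl member, C3 is bonded to the carbonyl carbon of an ethyl ester, which places two carbonyl groups side by side. In both reactions the Si1-O7 bond forms and the Si1-C2 bond breaks, while C2-C3 rises to a double bond and C3-O7 drops to a single bond. The changed group stands directly on C3, the middle atom of the chain C2-C3-O7. C3 belongs to neither the forming bond nor the breaking bond, and both of its bonds within that chain change order. The changed group keeps all its own bonds as drawn. Each product is a silyl enol ether: Si1 is bonded to O7, and C2 is a terminal methylene carbon double-bonded to C3.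

Both kinds of energy are computed on one set of geometries, optimised at B3LYP-D3(BJ)/def2-SVP, with the harmonic frequencies from there; the two barriers have the same kind of zero: the reactant at its lowest located minimum; the level B3LYP-D3(BJ)/def2-SVP and the gas phase apply to every barrier here; gaps of 1.0 kcal/mol or less are left uncalled; for the free energies every molecule counts as an ideal gas at 1 atm and 298.15 K. In electronic energy the barrier is 34.1 kcal/mol for the cyclopropyl member and 37.5 kcal/mol for the ethoxycarbonyl member: the two lie 3.4 kcal/mol apart, and the cyclopropyl member has the lower barrier. The cyclopropyl member's barrier stands at 34.3 kcal/mol and the ethoxycarbonyl member's at 36.6 kcal/mol in free energy, a gap of 2.3 kcal/mol with the cyclopropyl member as the lower. The barriers move by +0.2 kcal/mol for the cyclopropyl member and by -0.9 kcal/mol for the ethoxycarbonyl member between electronic energy and free energy: the gap (the ethoxycarbonyl member's barrier less the cyclopropyl member's) goes from +3.4 kcal/mol to +2.3 kcal/mol and so moves by 1.1 kcal/mol. For the 196 pairs counted in this class, which 185 reactions make up, the median size of a barrier's move is 0.4 kcal/mol, that of a gap's move 0.5 kcal/mol; 0.9 kcal/mol or less is the move of eight gaps in ten; counted over the 127 pairs whose gap is called in electronic energy: the same order in free energy in 105, the other order in none, too close to call in 22; this pair is one of those counted. If a further pair of this class is in question, carry the gap over from electronic energy to free energy unchanged and allow 0.9 kcal/mol, which covers eight cases of ten; a single barrier moves no further here than a gap: 0.4 kcal/mol in the median against 0.5 kcal/mol; these numbers leave aside how near the harmonic treatment comes to the truth. For this pair the gap's move is 1.1 kcal/mol: beyond the 0.9 kcal/mol that covers eight cases of ten; the order of the two holds, with the cyclopropyl member the lower in electronic energy as in free energy.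

How often such an estimate holds was counted on some computed cases of the class; for further cases it may hold less often.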